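As drawn in `COC(=O)[CH:7]=[N+:9]=[N-:8].C/[N:1]=[CH:2]/CCC#N>>COC(=O)[C@@H:7]1[N:9]=[N:8][N:1](C)[C@H:2]1CCC#N`, a methyl ester group sits on C7, next to the diazo nitrogens N9 and N8, and a methyl group sits on the imine nitrogen N1, while C2 carries a hydrogen and a chain of two methylene groups that ends in a cyano group.

The step drawn here, read from left to right, is a 1,3-dipolar cycloaddition of a diazo compound to an imine.

The diazo compound `COC(=O)[CH:7]=[N+:9]=[N-:8]` is a chain of three atoms, C7, N9 and N8, with a formal positive charge on the central N9 and a formal negative charge on the terminal N8; double bonds are drawn on both links of that chain. C7 also holds one hydrogen, and the carbonyl carbon of the ester is bonded directly to it. The imine `C/[N:1]=[CH:2]/CCC#N` offers the double bond between C2 and N1. The cyano group stands two methylene groups away from C2 and takes no part in any bond that changes.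

Two bonds form in the step: C7-C2 joins the diazo carbon to the imine carbon, and N8-N1 joins the terminal diazo nitrogen to the imine nitrogen. C7-N9 drops to a single bond, and C2-N1 drops to a single bond. Between N9 and N8 a double bond is drawn on both sides of the arrow. At the saddle point the reacting atoms C7, N9, N8, N1 and C2 form a ring of five atoms, and the ester carbonyl group is s-trans to the reacting C7-N9 double bond.

The product `COC(=O)[C@@H:7]1[N:9]=[N:8][N:1](C)[C@H:2]1CCC#N` holds a new ring of five atoms, two carbons and three nitrogens, and it carries no formal charges. In it C7 bears a hydrogen and the ester group, C2 bears a hydrogen and the chain, each with a defined configuration as drawn, and N1 bears the methyl group on three single bonds.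

On geometries from B3LYP-D3(BJ)/def2-SVP throughout: electronic energies in the gas phase, with barriers from the separated molecules. This step's barrier reads 17.8 kcal/mol at B3LYP-D3(BJ)/def2-SVP and 21.5 kcal/mol at B3LYP-D3(BJ)/def2-TZVP, a move by +3.7 kcal/mol. Its class, 54 steps computed alike, has a median of +3.3 kcal/mol for that change, with eight of ten from +2.3 kcal/mol to +4.9 kcal/mol: this step lies inside that span. What to allow for on a next step of this class computed alike: 1.6 kcal/mol around the barrier at B3LYP-D3(BJ)/def2-SVP with the class's median added, as in eight of ten or more of these steps. This step's own sum, 21.1 kcal/mol, misses its barrier at B3LYP-D3(BJ)/def2-TZVP by 0.4 kcal/mol: within the allowance; taken as it is, the barrier at B3LYP-D3(BJ)/def2-SVP misses that at B3LYP-D3(BJ)/def2-TZVP by 3.7 kcal/mol; this step is itself among the 54 steps counted.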